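`CO[CH2:5][C@H:3](C)[O:7][C:1](SC)=[S:4]`

The bonds to deal with are S4-H5, to be made, and C5-H5 and C3-O7, to be broken, in the step `CO[CH2:5][C@H:3](C)[O:7][C:1](SC)=[S:4]>>CO/[CH:5]=[CH:3]/C.CS[C:1](=[O:7])[SH:4]`.

As drawn, from left to right, this step is a Chugaev elimination.

The starting material, `CO[CH2:5][C@H:3](C)[O:7][C:1](=[S:4])SC`, is a secondary xanthate ester. O7 ties C3 to C1, the carbon of the xanthate group, and C1 also carries a methylthio group and S4, a sulfur drawn with a double bond to C1. C3 is a stereocentre, bearing a methyl group, one hydrogen, O7 and C5. C5 is a methylene carbon that bears H5, a second hydrogen and a methoxy group. Reading along the chain, S4 and H5 stand at the two ends of the sequence S4, C1, O7, C3, C5, H5.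

One bond forms and two break: H5 leaves C5 and goes to S4, and the C3-O7 bond breaks. Three further bonds change as drawn: C5-C3 rises to a double bond, O7-C1 rises to a double bond, and C1-S4 drops to a single bond. At the transition state the reacting atoms form a ring of six atoms. The methylthio group and the methoxy group keep all their bonds.

One molecule gives two. The first is the enol ether `C/[CH:3]=[CH:5]/OC`, whose new double bond has the methoxy group on C5 and the methyl group on C3, drawn trans, and the stereocentre is gone. The second is `CS[C:1](=[O:7])[SH:4]`, where C1 now bears O7 as a double-bonded oxygen and S4 bears the former H5.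

The geometries come from B3LYP-D3(BJ)/def2-SVP; the barriers, electronic energies in the gas phase, count from the reactant at its lowest located minimum.

+6.1 kcal/mol: by so much this step's barrier moves from B3LYP-D3(BJ)/def2-SVP, 35.4 kcal/mol, to ωB97M-V/def2-TZVP, 41.5 kcal/mol.

Among the 105 steps of its class computed alike the median move is +6.2 kcal/mol; between +5.3 kcal/mol and +7.5 kcal/mol lie eight of ten: this step lies inside that span.

The barrier at B3LYP-D3(BJ)/def2-SVP with the class's median added came within 1.3 kcal/mol of the barrier at ωB97M-V/def2-TZVP in eight of ten or more of these steps: allow for as much on a next step of the class.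

For this step the sum is 41.6 kcal/mol and the barrier at ωB97M-V/def2-TZVP 41.5 kcal/mol: 0.1 kcal/mol apart, within the allowance; taken as it is, the barrier at B3LYP-D3(BJ)/def2-SVP misses that at ωB97M-V/def2-TZVP by 6.1 kcal/mol; this step is one of the 105 steps counted.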